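`CCC(=O)/[C:7](C)=[S+:2]/[O-:4].CS[CH:8]=[CH2:1]`

What is the barrier of this step, and how does its value shift from one kind of energy to the next?

The bonds change in a ring of five atoms, C7, S2, O4, C8 and C1, in the step `CCC(=O)/[C:7](C)=[S+:2]/[O-:4].CS[CH:8]=[CH2:1]>>CCC(=O)[C@@:7]1(C)[S:2][O:4][C@@H:8](SC)[CH2:1]1`. As drawn, from left to right, this step is a 1,3-dipolar cycloaddition of a sulfine (a thiocarbonyl oxide) to an alkene. This sulfine has two forms, and this step starts from the one with the larger group on carbon across from the oxygen; its barrier and reaction energy count from that form alone.

In the drawing, C7 bears a methyl group and a carbonyl group with an ethyl end, and is double-bonded to S2. S2 carries a formal positive charge and O4 a formal negative one. The alkene has the methylthio group on C8, and C1 is its methylene end. Two bonds form, C7-C1 and O4-C8. C7-S2 drops to a single bond, and C1-C8 drops to a single bond. The transition state is endo, with methylthio as the reference group, and in it the carbonyl group is s-trans to the reacting C7-S2 double bond.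

How high does the saddle point stand above the separated molecules? How does that number change with the kind of energy quoted? Where does the step end?

For what comes, the setting, unless another is named: electronic energy, ωB97M-V/def2-TZVP//B3LYP-D3(BJ)/def2-SVP, the gas phase, with a barrier measured from the separated molecules. The calculation gives a 13.8 kcal/mol barrier at ωB97M-V/def2-TZVP//B3LYP-D3(BJ)/def2-SVP in the gas phase, in electronic energy, above the separated molecules. Zero-point energy comes next, and the step shows a 15.7 kcal/mol barrier at ωB97M-V/def2-TZVP//B3LYP-D3(BJ)/def2-SVP in the gas phase, in electronic energy with zero-point energy, above the separated molecules.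

The enthalpy of activation is the heat content of the transition state minus that of the separated reactants, taken at constant pressure. In enthalpy, the step has a 14.7 kcal/mol barrier at ωB97M-V/def2-TZVP//B3LYP-D3(BJ)/def2-SVP in the gas phase, in enthalpy, above the separated molecules.

Free energy is the next kind, and here the saddle point carries a 30.1 kcal/mol barrier at ωB97M-V/def2-TZVP//B3LYP-D3(BJ)/def2-SVP in the gas phase, in free energy (harmonic, 1 atm), above the separated molecules. At B3LYP-D3(BJ)/def2-SVP in the gas phase, free energy (harmonic, 1 atm) in place of electronic energy raises the barrier, counted from the separated molecules, by 16.3 kcal/mol. The treatment of the low modes is the next choice, and it brings a 30.2 kcal/mol barrier at ωB97M-V/def2-TZVP//B3LYP-D3(BJ)/def2-SVP in the gas phase, in free energy (low modes after Grimme, 1 atm), above the separated molecules.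

The standard state remains. With harmonic modes, the other standard state brings a 28.2 kcal/mol barrier at ωB97M-V/def2-TZVP//B3LYP-D3(BJ)/def2-SVP in the gas phase, in free energy (harmonic, 1 M), above the separated molecules. With the low modes after Grimme, the same standard state brings a 28.3 kcal/mol barrier at ωB97M-V/def2-TZVP//B3LYP-D3(BJ)/def2-SVP in the gas phase, in free energy (low modes after Grimme, 1 M), above the separated molecules.

The path leads to the ring `CCC(=O)[C@:7]1(C)[CH2:1][C@H:8](SC)[O:4][S:2]1`, in which O4 bridges S2 and C8, and C1 bridges C7 and C8. The step has a reaction energy of -25.7 kcal/mol at ωB97M-V/def2-TZVP//B3LYP-D3(BJ)/def2-SVP in the gas phase, in electronic energy, between the minima at the two ends of the path. The step has a reaction energy of -27.2 kcal/mol at B3LYP-D3(BJ)/def2-SVP in the gas phase, in electronic energy, between the minima at the two ends of the path.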